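`C[N+:1](=[CH2:8])[N-:4]C(=O)C(F)(F)F.C[C:9]#[C:5]CC#N`

What does replacing the cyanomethyl group on C5 of the alkyne partner by a difluoromethyl group do to its ring closure with the nitrogen partner?

The nitrogen partner is common to both reactions: `C[N+:1](=[CH2:8])[N-:4]C(=O)C(F)(F)F`. Its methylene end C8 is bound to N1, which also carries a methyl group and the formal positive charge. N4 carries the trifluoroacetyl group and the formal negative charge. The two alkynes are `C[C:9]#[C:5]CC#N` and `C[C:9]#[C:5]C(F)F`. In each, C9 carries a methyl group and C5 carries the group that varies. As drawn, the cyanomethyl member is `C[N+:1](=[CH2:8])[N-:4]C(=O)C(F)(F)F.C[C:9]#[C:5]CC#N>>C[N:1]1[CH2:8][C:5](CC#N)=[C:9](C)[N:4]1C(=O)C(F)(F)F` and the difluoromethyl member is `C[N+:1](=[CH2:8])[N-:4]C(=O)C(F)(F)F.C[C:9]#[C:5]C(F)F>>C[N:1]1[CH2:8][C:5](C(F)F)=[C:9](C)[N:4]1C(=O)C(F)(F)F`.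

Two bonds form: C8-C5 and N4-C9. Each product holds a five-membered ring. C8-N1 drops to a single bond, and C5-C9 goes from triple to double as drawn. The varied group therefore sits directly on C5, an atom that gains a bond, and one atom away from C9, which gains a bond too. In the cyanomethyl group, a methylene carbon stands between C5 and the cyano group. In the difluoromethyl group, two fluorine atoms sit on the carbon bound to C5.

Three questions are open. Does the barrier change, and in which direction? Does either new bond stand differently at the transition state? Where does each step end?

For the energies, energies are given in electronic energy at ωB97M-V/def2-TZVP//B3LYP-D3(BJ)/def2-SVP in the gas phase and a barrier is counted from the complex of the two partners, unless something else is named. In the calculation, going from the cyanomethyl member to the difluoromethyl member lowers the barrier in electronic energy above the complex of the two partners at ωB97M-V/def2-TZVP//B3LYP-D3(BJ)/def2-SVP in the gas phase by 3.2 kcal/mol, from 13.4 kcal/mol to 10.2 kcal/mol.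

Now to the two transition states, where bond orders are Wiberg bond orders in the IAO basis, at B3LYP-D3(BJ)/def2-SVP. The bond to ask about is C8-C5, which ends on the carbon carrying the varied group. How long is it in each member, and how far has it come? Then N4-C9, which ends on the neighbouring carbon: how long is that one? And how evenly do the two new bonds grow? Set side by side, the two members are about the same in the C8-C5 distance, the N4-C9 distance, the mean share of their change in bond order that the two forming bonds have made and the synchronicity, all at the transition state. As for the place on the path, the transition state is early in both members.

The remaining question concerns the end of the step, the closed ring. Here the reaction energy in electronic energy between the minima at the two ends of the path at ωB97M-V/def2-TZVP//B3LYP-D3(BJ)/def2-SVP in the gas phase for the difluoromethyl member, -63.5 kcal/mol, is lower than that for the cyanomethyl member, -61.6 kcal/mol.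

One more pair of barriers remains. The calculation also has a barrier for the cyanomethyl member of 10.9 kcal/mol in electronic energy above the complex of the two partners at B3LYP-D3(BJ)/def2-SVP in the gas phase. Beside it stands a barrier for the difluoromethyl member of 8.1 kcal/mol in electronic energy above the complex of the two partners at B3LYP-D3(BJ)/def2-SVP in the gas phase.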